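`COC(=O)[C:2]#[N+:6][S-:4].C[C:5]1=[CH:3]C1`

The bonds to make are C2-C3 and S4-C5, and the drawing to work from is `COC(=O)[C:2]#[N+:6][S-:4].C[C:5]1=[CH:3]C1>>COC(=O)[C:2]1=[N:6][S:4][C@@:5]2(C)C[C@@H:3]12`. The step drawn here, read from left to right, is a 1,3-dipolar cycloaddition of a nitrile sulfide to an alkene.

On the left is a methyl ester whose carbonyl carbon is attached to C2, the carbon end of the nitrile sulfide. C2 is triple-bonded to N6, which carries the formal plus charge, and N6 is bonded to S4, which carries the formal minus charge. The partner is a methylcyclopropene, a three-membered ring with the double bond C3-C5 and a methylene group as its third ring atom. C5 carries the methyl group and C3 a hydrogen. On the right stands one molecule, a bicycle with a three-membered ring fused to a five-membered ring along C3-C5. The five-membered ring is made up of C2, N6, S4, C5 and C3. The new bond C2-C3 joins the ester-bearing carbon to the hydrogen-bearing ring carbon, and the new bond S4-C5 joins sulfur to the methyl-bearing ring carbon. No bond is lost outright: C3-C5 drops to a single bond, and C2-N6, triple on the left, is drawn double on the right. The formal charges on N6 and S4 are gone, and C3 and C5 are drawn as stereocentres in the product.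

Electronic energies in the gas phase are used throughout; the two levels differ in how the energy is computed, not in the structures: the geometries are those of B3LYP-D3(BJ)/def2-SVP; by reaction energy is meant the difference between the separate, relaxed molecules of the two sides. From B3LYP-D3(BJ)/def2-SVP to ωB97M-V/def2-TZVP this step's reaction energy goes from -74.3 kcal/mol to -84.0 kcal/mol; the shift is -9.7 kcal/mol. For this class (792 counted steps), the median shift is -7.6 kcal/mol, with eight of ten between -9.4 kcal/mol and -6.3 kcal/mol; this step, one of those counted, lies under that span. For a further step in this class, take 7.6 kcal/mol off the value at B3LYP-D3(BJ)/def2-SVP, and the result estimates that step's reaction energy at ωB97M-V/def2-TZVP, allowing 1.8 kcal/mol, as far as that span reaches from the median; such a margin covers the move from one level to the other and says nothing of the error left at the second. Worked on this step, -74.3 kcal/mol less 7.6 kcal/mol makes -81.9 kcal/mol; the value computed at ωB97M-V/def2-TZVP is -84.0 kcal/mol, 2.1 kcal/mol away, outside the margin.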